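The reaction under discussion is drawn as `CC(=O)N[c:1]1o[cH:2][cH:7][cH:4]1.COC(=O)C[CH:6]=[O:8]>>COC(=O)C[C@H:6]1[C@H:2]2O[C@:1](NC(C)=O)([CH:4]=[CH:7]2)[O:8]1`. On the left, C1 belongs to a five-membered ring, is bonded to the ring oxygen and carries the nitrogen of the acetamide group. C2, the other ring carbon next to that oxygen, carries a hydrogen. C6 is an aldehyde carbon, doubly bonded to O8, and a methylene group links it to a methyl ester group.

The step drawn here, read from left to right, is a hetero-Diels-Alder reaction of a diene with a heterodienophile.

Two bonds form, C2-C6 and C1-O8. C7-C4 rises to a double bond. C2-C7 drops to a single bond, C4-C1 drops to a single bond, and C6-O8 drops to a single bond. In the product, C1 carries O8, the ring oxygen and the acetamide nitrogen, while C2 carries C6.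

At the saddle point the reacting atoms form a ring of six atoms, and the shape is exo. This saddle point and the minima on both sides were optimised at B3LYP-D3(BJ)/def2-SVP, and every other level named below is a single point on those geometries. How high is the barrier, and how far does that number differ from level to level? What reaction energy does each level give?

For the numbers that answer these questions, unless the sentence names something else, read every energy as electronic energy at B3LYP-D3(BJ)/def2-SVP in the gas phase and every barrier as measured from the separated molecules. The barrier comes first. With the saddle point and the minima on both sides kept as optimised at B3LYP-D3(BJ)/def2-SVP, the barrier in electronic energy above the separated molecules in the gas phase comes to 12.0 kcal/mol at B3LYP-D3(BJ)/def2-SVP, 20.7 kcal/mol at B3LYP/6-31G(d), 17.9 kcal/mol at B3LYP-D3(BJ)/def2-TZVP, 9.0 kcal/mol at PBE0-D3(BJ)/def2-SVP, 15.2 kcal/mol at ωB97M-V/def2-TZVP and 14.1 kcal/mol at ωB97X-D/def2-SVP.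

Now the step as a whole. The geometry's own level gives a reaction energy that comes to -1.3 kcal/mol in electronic energy between the separate, relaxed molecules of the two sides at B3LYP-D3(BJ)/def2-SVP in the gas phase. The first two single points give a reaction energy that comes to 6.4 kcal/mol in electronic energy between the separate, relaxed molecules of the two sides at B3LYP/6-31G(d)//B3LYP-D3(BJ)/def2-SVP in the gas phase and a reaction energy that comes to 5.6 kcal/mol in electronic energy between the separate, relaxed molecules of the two sides at B3LYP-D3(BJ)/def2-TZVP//B3LYP-D3(BJ)/def2-SVP in the gas phase. The third gives a reaction energy that comes to -8.5 kcal/mol in electronic energy between the separate, relaxed molecules of the two sides at PBE0-D3(BJ)/def2-SVP//B3LYP-D3(BJ)/def2-SVP in the gas phase. The final two give a reaction energy that comes to -5.3 kcal/mol in electronic energy between the separate, relaxed molecules of the two sides at ωB97M-V/def2-TZVP//B3LYP-D3(BJ)/def2-SVP in the gas phase and a reaction energy that comes to -5.4 kcal/mol in electronic energy between the separate, relaxed molecules of the two sides at ωB97X-D/def2-SVP//B3LYP-D3(BJ)/def2-SVP in the gas phase.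

What separates each single point from the geometry's own level, as far as the barrier is concerned? Taking the levels in the same order, going from B3LYP-D3(BJ)/def2-SVP to B3LYP/6-31G(d)//B3LYP-D3(BJ)/def2-SVP, in electronic energy in the gas phase, raises the barrier, counted from the separated molecules, by 8.7 kcal/mol. The next level changes the basis set alone, and going from B3LYP-D3(BJ)/def2-SVP to B3LYP-D3(BJ)/def2-TZVP//B3LYP-D3(BJ)/def2-SVP, in electronic energy in the gas phase, raises the barrier, counted from the separated molecules, by 5.9 kcal/mol. The level after that changes the functional alone, and going from B3LYP-D3(BJ)/def2-SVP to PBE0-D3(BJ)/def2-SVP//B3LYP-D3(BJ)/def2-SVP, in electronic energy in the gas phase, lowers the barrier, counted from the separated molecules, by 3.0 kcal/mol. For the fourth single point, going from B3LYP-D3(BJ)/def2-SVP to ωB97M-V/def2-TZVP//B3LYP-D3(BJ)/def2-SVP, in electronic energy in the gas phase, raises the barrier, counted from the separated molecules, by 3.2 kcal/mol. Finally, going from B3LYP-D3(BJ)/def2-SVP to ωB97X-D/def2-SVP//B3LYP-D3(BJ)/def2-SVP, in electronic energy in the gas phase, raises the barrier, counted from the separated molecules, by 2.1 kcal/mol.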